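`N#C[C@H:9]1[CH:6]=[CH:2][CH:4]=[CH:7]1`

C9 carries the cyano group and H9, and its two ring neighbours, C6 and C7, carry one hydrogen each, in the reaction as drawn: `N#C[C@H:9]1[CH:6]=[CH:2][CH:4]=[CH:7]1>>N#C[C:9]1=[CH:6][CH:2]=[CH:4][CH2:7]1`

As drawn, from left to right, this step is a [1,5]-sigmatropic hydrogen shift.

What is the starting molecule? It is a five-membered ring of carbon atoms, running C9, C6, C2, C4, C7 and back to C9. The ring holds two double bonds, C6-C2 and C4-C7, joined through the single bond C2-C4. C9 stands between the two ends of that unit and has four single bonds: to the cyano carbon, to H9, to C6 and to C7. C2 and C4 bear one hydrogen each and no other group.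

Which bonds to hydrogen change? H9-C9 breaks and H9-C7 forms. C9 and C7 are direct neighbours in the ring, so H9 ends on the atom next to the one that held it.

What happens among the ring carbons? C9-C6 rises to a double bond, and C2-C4 rises to a double bond. C6-C2 drops to a single bond, and C4-C7 drops to a single bond. The ring stays closed, since no carbon-carbon bond forms or breaks as drawn.

Does the cyano group change? Its triple bond is drawn the same on both sides of the arrow, and the bond that joins it to the ring stays single as drawn.

What is new in the product, `N#C[C:9]1=[CH:6][CH:2]=[CH:4][CH2:7]1`? The cyano group now stands on a doubly bonded ring carbon, C9, which bears no hydrogen. C7 is the one methylene carbon of the ring, bearing the former H9 and the hydrogen it already had.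

B3LYP-D3(BJ)/def2-SVP for energies, geometries and harmonic frequencies alike, an ideal gas at 298.15 K and 1 atm; in this class one molecule passes through the saddle point, and barriers count from the reactant at its lowest located minimum. The Gibbs free energy of activation is the electronic barrier plus the changes in zero-point energy and thermal enthalpy, plus the entropy term, which is minus the temperature times the change in entropy. 22.7 kcal/mol in electronic energy, 20.8 kcal/mol in free energy: a correction of -1.9 kcal/mol. 610 reactions of the class are counted: their median correction is -1.9 kcal/mol, and four of five run from -2.9 kcal/mol to -1.1 kcal/mol; here it lies inside that range. Among these reactions a correction of -1.9 kcal/mol brought the electronic barrier to the one in free energy, within a margin of 1.0 kcal/mol, in at least four cases in five. For this reaction the median correction gives 20.8 kcal/mol, the computed barrier 20.8 kcal/mol: a gap of 0.0 kcal/mol, inside the margin.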